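The forecaster's first thought on seeing `[CH2:1]=[S+:8][O-:6].COC(=O)[C:9]#[C:2]C(F)(F)F>>COC(=O)[C:9]1=[C:2](C(F)(F)F)[O:6][S:8][CH2:1]1` was that the alkyne should be strongly electron-poor, with an ester group on C9 and a trifluoromethyl group on C2. The step drawn here, read from left to right, is a 1,3-dipolar cycloaddition of a sulfine (a thiocarbonyl oxide) to an alkyne. Partner A is `[CH2:1]=[S+:8][O-:6]`, which bears C1, O6 and S8, and partner B is `COC(=O)[C:9]#[C:2]C(F)(F)F`, which bears C2 and C9.

What the drawing gives me: C1 is the methylene end of partner A, O6 is its oxygen end, and S8 is bonded to both of them. Two bonds form, C1-C9 and O6-C2, and the product is a five-membered ring of C1, S8, O6, C2 and C9. C9-C2 is drawn triple in partner B and double in the product, with the ester group on C9 and the trifluoromethyl group on C2 throughout. C1-S8 is drawn double in partner A and single in the product.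

Now the forecast, kept apart from the numbers. The forecaster reasoned that the sulfine would act through its two ends, C1 and O6. It thought C1 would carry the bulk of the nucleophilic character of the dipole. The forecaster argued that this carbon end would be a good partner for the alkyne. It judged the oxygen end to be a weaker nucleophile. One would then expect the carbon-carbon distance at the transition state to be noticeably shorter than the carbon-oxygen distance.

The forecaster reasoned that both partners came activated, and it expected a barrier that stayed away from high values. Bending a linear alkyne toward the ring shape should cost something, and that cost should keep the barrier from being very small.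

The forecaster concluded that the triple bond would be far from converted into a double bond at the transition state. Both new bonds should still be long there, and the transition state should be early.

Now the calculation. The optimised transition state has a single imaginary frequency of 402i cm-1. Which forming bond carries the motion? Of the stretching of the two forming bonds in the imaginary mode, C1-C9 makes up 58%.

How far apart are the reacting atoms at this point? For the carbon-carbon contact the structure has a C1-C9 distance of 2.35 Å at the transition state. The forecast of 2.20 Å for C1-C9 came out 0.15 Å too short, which counts as a hit. The carbon-oxygen contact comes with an O6-C2 distance of 1.99 Å. The forecast of 2.50 Å for O6-C2 came out 0.51 Å too long. For scale, the finished ring has a C1-C9 distance of 1.52 Å at the product end of the path and an O6-C2 distance of 1.34 Å.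

Next the bonding, where by bond order is meant the Wiberg bond order in the IAO basis, by charge the IAO charge, at B3LYP-D3(BJ)/def2-SVP. The two new contacts show C1-C9 with a bond order of 0.28 at the transition state and O6-C2 with a bond order of 0.36. The bonds that belong to the partners stand at C9-C2 with a bond order of 2.38, C1-S8 with a bond order of 1.46 and S8-O6 with a bond order of 1.15. On progress, C1-C9 stands at 27% of its change in bond order, and O6-C2 stands at 31% of its change in bond order. At the transition state, O6-C2 and C1-C9 are about equally far along, with a synchronicity of 0.94 at the transition state. On average the two forming bonds stand at 29% of their change in bond order at the transition state. The blind forecast that the transition state would be early holds: the transition state is early.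

How much charge has crossed between the partners? Partner A has given up 0.09 e of charge at the transition state, and partner B has taken up 0.09 e of charge at the transition state. The two ends of partner A carry -0.56 e on C1 at the reactant end of the path and -0.76 e on O6. The same two atoms then carry -0.43 e on C1 at the transition state and -0.65 e on O6.

Orbitals next. Partner A has the HOMO of partner A at -7.3 eV at B3LYP-D3(BJ)/def2-SVP and the LUMO of partner A at -2.3 eV at B3LYP-D3(BJ)/def2-SVP. Partner B has the HOMO of partner B at -8.4 eV at B3LYP-D3(BJ)/def2-SVP and the LUMO of partner B at -2.1 eV at B3LYP-D3(BJ)/def2-SVP. The gap from the HOMO of partner A to the LUMO of partner B at B3LYP-D3(BJ)/def2-SVP, 5.2 eV, is smaller than the gap from the HOMO of partner B to the LUMO of partner A at B3LYP-D3(BJ)/def2-SVP, 6.1 eV.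

Now for energies, where energies are given in electronic energy at B3LYP-D3(BJ)/def2-TZVP//B3LYP-D3(BJ)/def2-SVP in the gas phase, unless something else is named, and a barrier is counted from the separated molecules. Start with the cost of reaching the transition-state shapes: the electronic distortion energy of partner A at B3LYP-D3(BJ)/def2-SVP in the gas phase, 10.1 kcal/mol, and that of partner B, 10.3 kcal/mol, are about the same. Against that cost stands an electronic interaction energy of -13.9 kcal/mol between the two distorted partners at the transition state at B3LYP-D3(BJ)/def2-SVP in the gas phase. Over the whole step the calculation has a reaction energy in electronic energy between the separate, relaxed molecules of the two sides at B3LYP-D3(BJ)/def2-TZVP//B3LYP-D3(BJ)/def2-SVP in the gas phase that comes to -52.6 kcal/mol.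

Then the climb itself. The first figure for it is a barrier of 6.4 kcal/mol in electronic energy above the separated molecules at B3LYP-D3(BJ)/def2-SVP in the gas phase. The reference figure is a barrier of 14.4 kcal/mol in electronic energy above the separated molecules at B3LYP-D3(BJ)/def2-TZVP//B3LYP-D3(BJ)/def2-SVP in the gas phase. The blind forecast of 13.0 kcal/mol for the barrier in electronic energy above the separated molecules at B3LYP-D3(BJ)/def2-TZVP//B3LYP-D3(BJ)/def2-SVP in the gas phase came out 1.4 kcal/mol too low, which counts as a hit.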